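`O=[C:9]1[CH2:6][C:7](c2cccnc2)=[CH:5][CH2:1][O:2]1`

How far along its path does the saddle point of this step lie, and how does that compare with the other steps of its class?

The groups at the reacting atoms can be read straight off the structures. C9 is a carbonyl carbon: it carries an exocyclic oxygen and is bonded to the ring oxygen O2 and to the methylene carbon C6. C6 stands between C9 and the alkene carbon C7. C7 bears a pyridine ring, joined through the ring carbon beta to the nitrogen. C5, the other alkene carbon, carries one hydrogen, and C1 is a methylene carbon that links C5 to O2. Besides the carbonyl oxygen, the pyridine ring is the one substituent on the lactone ring.

The whole step reads `O=[C:9]1[CH2:6][C:7](c2cccnc2)=[CH:5][CH2:1][O:2]1>>O=[C:9]=[O:2].c1cncc([C:7](=[CH2:6])[CH:5]=[CH2:1])c1`. As drawn, from left to right, this step is a retro-hetero-Diels-Alder loss of carbon dioxide from a 3,6-dihydro-2-pyranone to a diene.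

The reactant `O=[C:9]1[CH2:6][C:7](c2cccnc2)=[CH:5][CH2:1][O:2]1` is a cyclic ester with a six-membered ring, and that ring holds one oxygen and five carbons. Going round the ring, the atoms run C9, C6, C7, C5, C1, O2 and back to C9. The products are carbon dioxide `O=C=O` and the diene `C=CC(=C)c1cccnc1`.

Two bonds of the ring break: C6-C9 and C1-O2. No new bond forms between atoms that were unbonded in the reactant; the other four changes are changes of order among atoms already joined. O2-C9 rises to a double bond, and the carbon dioxide consists of C9, O2 and the carbonyl oxygen. C6-C7 rises to a double bond. C5-C1 rises to a double bond. C7-C5 drops to a single bond.

Each end of the new diene can be traced back to the ring. C6 starts bonded to C9 and C7, and in the diene its one neighbour among the heavy atoms is C7. C1 starts bonded to O2 and C5, and in the diene its one neighbour among the heavy atoms is C5. The pyridine ring stays on C7 throughout, and every atom of that ring ends up in the diene.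

A bond's progress is the share made of its change in Wiberg bond order from end to end of the path; the energies, electronic, in the gas phase, at B3LYP-D3(BJ)/def2-SVP, count from the minimum at the reactant end of the path. This step's barrier is 36.5 kcal/mol and its reaction energy +0.1 kcal/mol. The saddle point in numbers: C6-C9 1.71 Å (bond order 0.67) and C1-O2 2.23 Å (bond order 0.27). The 409 steps of its class, computed alike, have a median of 53% for how far the two breaking bonds have come at the saddle point, and eight of ten lie between 50% and 56%; here it is 51% on the mean: this step lies at the lower edge of that span. Halved at the median of their reaction energies, -0.4 kcal/mol, these steps show a median of 53% at the saddle points of the half with the lower reaction energies and of 54% in the other half: in this class the two halves do not part clearly; this step is of the half with the higher reaction energies. Taken class by class, 87 classes computed alike: the classes' saddle points lie at a median of 27% in the third with the most downhill median reaction energies (-107.9 kcal/mol to -31.5 kcal/mol), 39% in the middle third, 51% in the third at the uphill end (-9.5 kcal/mol to +39.7 kcal/mol); this step's class, at -0.4 kcal/mol, belongs to the last third; for related steps textbooks know this direction, the more downhill the earlier the saddle point, as the Hammond postulate. Over the steps of this step's class the bond in C6-C9's place is the further along at the saddle point in 0 of every 100, the one in C1-O2's place in 100; in 0 the two are level or no call can be made; in this step C1-O2 is the further along.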